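The question: how high is the barrier of the step `CC(=O)/[CH:9]=[CH:2]/[CH:4]=[CH2:6].COC(=O)C[CH:5]=[O:1]>>COC(=O)C[C@H:5]1[C@H:9](C(C)=O)[CH:2]=[CH:4][CH2:6][O:1]1`, and how does that number depend on the kind of energy, the level of theory and the medium?

C9 carries the acetyl group and is doubly bonded to C2, while C4 is doubly bonded to the methylene end C6. In the aldehyde, the carbonyl carbon C5 is doubly bonded to O1 and carries a methylene group that leads on to the methyl ester group. C9-C5 and C6-O1 form, so a ring of six atoms closes through O1, C5, C9, C2, C4 and C6. C9-C2 drops to a single bond, C4-C6 drops to a single bond, C5-O1 drops to a single bond and C2-C4 rises to a double bond. As drawn, from left to right, this step is a hetero-Diels-Alder reaction of a diene with a heterodienophile. The transition state on this path is exo, and in it the acetyl carbonyl group is s-trans to the C9-C2 double bond.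

From the structures one would expect the acetyl group on C9 to withdraw electron density and make the diene a poor nucleophilic partner. The forecaster judged the aldehyde carbonyl to be a modest partner as well. It reasoned that the electronic match would be weak. The barrier should then be set by that poor match and by the loss of conjugation between the acetyl group and the diene. For the reaction energy, the forecaster reasoned that two pi bonds would be traded for two sigma bonds. It expected the product to lose the conjugation of the acetyl group with the diene. With a strong carbonyl pi bond given up, that exchange should be downhill but less so than an all-carbon cycloaddition.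

Now the answer. Unless the sentence names something else, read every energy as electronic energy at ωB97M-V/def2-TZVP on geometries from B3LYP-D3(BJ)/def2-SVP in the gas phase and every barrier as measured from the separated molecules. On that footing the calculation arrives at a 22.6 kcal/mol barrier in electronic energy above the separated molecules at ωB97M-V/def2-TZVP//B3LYP-D3(BJ)/def2-SVP in the gas phase. The blind forecast of 32.0 kcal/mol for the barrier in electronic energy above the separated molecules at ωB97M-V/def2-TZVP//B3LYP-D3(BJ)/def2-SVP in the gas phase was 9.4 kcal/mol too high.

The kind of energy comes next. With zero-point energy included, the step has a 25.4 kcal/mol barrier in electronic energy with zero-point energy above the separated molecules at ωB97M-V/def2-TZVP//B3LYP-D3(BJ)/def2-SVP in the gas phase. The enthalpy of activation is the difference in enthalpy between the transition state and the separated reactants. Enthalpy gives a 24.1 kcal/mol barrier in enthalpy above the separated molecules at ωB97M-V/def2-TZVP//B3LYP-D3(BJ)/def2-SVP in the gas phase. Passing to free energy, the step shows a 40.3 kcal/mol barrier in free energy (harmonic, 1 atm) above the separated molecules at ωB97M-V/def2-TZVP//B3LYP-D3(BJ)/def2-SVP in the gas phase. Treating the low modes after Grimme leads to a 40.5 kcal/mol barrier in free energy (low modes after Grimme, 1 atm) above the separated molecules at ωB97M-V/def2-TZVP//B3LYP-D3(BJ)/def2-SVP in the gas phase. The other standard state brings a 38.4 kcal/mol barrier in free energy (harmonic, 1 M) above the separated molecules at ωB97M-V/def2-TZVP//B3LYP-D3(BJ)/def2-SVP in the gas phase and a 38.6 kcal/mol barrier in free energy (low modes after Grimme, 1 M) above the separated molecules at ωB97M-V/def2-TZVP//B3LYP-D3(BJ)/def2-SVP in the gas phase.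

Now the level of theory. With the saddle point and the minima on both sides kept as optimised at B3LYP-D3(BJ)/def2-SVP, the barrier in electronic energy above the separated molecules in the gas phase comes to 15.4 kcal/mol at B3LYP-D3(BJ)/def2-SVP, 15.6 kcal/mol at B3LYP-D3(BJ)/6-31G(d), 18.2 kcal/mol at PBE0-D3(BJ)/def2-TZVP, 19.4 kcal/mol at ωB97X-D/def2-SVP and 22.6 kcal/mol at ωB97M-V/def2-TZVP. Taken one at a time against the geometry's own level, from B3LYP-D3(BJ)/def2-SVP to B3LYP-D3(BJ)/6-31G(d)//B3LYP-D3(BJ)/def2-SVP the barrier, counted from the separated molecules, moves by 0.2 kcal/mol: the two values count as about the same; both barriers are in electronic energy in the gas phase. Next, from B3LYP-D3(BJ)/def2-SVP to PBE0-D3(BJ)/def2-TZVP//B3LYP-D3(BJ)/def2-SVP the barrier, counted from the separated molecules, rises by 2.8 kcal/mol; both barriers are in electronic energy in the gas phase. In the same comparison, from B3LYP-D3(BJ)/def2-SVP to ωB97X-D/def2-SVP//B3LYP-D3(BJ)/def2-SVP the barrier, counted from the separated molecules, rises by 4.0 kcal/mol; both barriers are in electronic energy in the gas phase.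

The medium comes last. Going from the gas phase to a conductor-like polarizable continuum model of acetonitrile at B3LYP-D3(BJ)/def2-SVP, in electronic energy, raises the barrier, counted from the separated molecules, by 3.5 kcal/mol, and going from the gas phase to the SMD (solvation model based on density) continuum model of acetonitrile at B3LYP-D3(BJ)/def2-SVP, in electronic energy, raises the barrier, counted from the separated molecules, by 3.5 kcal/mol. In the same way, going from the gas phase to a conductor-like polarizable continuum model of toluene at B3LYP-D3(BJ)/def2-SVP, in electronic energy, raises the barrier, counted from the separated molecules, by 2.0 kcal/mol, and going from the gas phase to the SMD (solvation model based on density) continuum model of toluene at B3LYP-D3(BJ)/def2-SVP, in electronic energy, raises the barrier, counted from the separated molecules, by 2.5 kcal/mol.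

The step leads on to the product. The path ends with a reaction energy of -15.5 kcal/mol in electronic energy between the minima at the two ends of the path at ωB97M-V/def2-TZVP//B3LYP-D3(BJ)/def2-SVP in the gas phase. The same two minima show a reaction energy of -10.9 kcal/mol in electronic energy between the minima at the two ends of the path at B3LYP-D3(BJ)/def2-SVP in the gas phase. The two sides have a reaction energy of -26.5 kcal/mol in electronic energy between the separate, relaxed molecules of the two sides at ωB97M-V/def2-TZVP//B3LYP-D3(BJ)/def2-SVP in the gas phase. The blind forecast of -14.0 kcal/mol for the reaction energy in electronic energy between the separate, relaxed molecules of the two sides at ωB97M-V/def2-TZVP//B3LYP-D3(BJ)/def2-SVP in the gas phase was 12.5 kcal/mol too high.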